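`CC(=O)[N-:5]/[N+:2](C)=[N:1]/C.C/[CH:3]=[CH:8]\C>>CC(=O)[N:5]1[N:2](C)[N:1](C)[C@@H:3](C)[C@H:8]1C`

`COC(=O)[N-:5]/[N+:2](C)=[N:1]/C.C/[CH:3]=[CH:8]\C>>COC(=O)[N:5]1[N:2](C)[N:1](C)[C@H:3](C)[C@@H:8]1C`

Each of the two reactions drawn here, read from left to right, is a 1,3-dipolar cycloaddition of an azimine to an alkene.

The single change between the two drawings is the group on N5: the acetyl member carries an acetyl group there, and the methoxycarbonyl member carries a methoxycarbonyl group. Both groups are joined to N5 through their carbonyl carbon. Beyond that carbon, the acetyl group has a methyl group, and the methoxycarbonyl group has an oxygen bearing a methyl group. N5 is an atom that gains a bond, so the change sits directly on a reacting atom.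

The rest of each azimine is plain to read: a chain of three nitrogens, N1, N2 and N5. N1 bears a methyl group and a double bond to N2. N2 bears a methyl group and the formal positive charge, and N5 bears the formal negative charge. The alkene partner is the same in both reactions, with a methyl group on each of C3 and C8.

Two bonds form, N1-C3 and N5-C8, and no bond breaks. C3-C8 drops to a single bond, and so does N1-N2. Each product is a neutral saturated ring of five atoms, running N5, N2, N1, C3, C8, with methyl groups on the last four and the original group still on N5.

Which barrier is the lower is said only for gaps over 1.0 kcal/mol; the zero of both barriers is the separated molecules; no structure is optimised anew for either level: the geometries are those of B3LYP-D3(BJ)/def2-SVP; electronic energy and the gas phase apply to every barrier here.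

The acetyl member's barrier stands at 19.0 kcal/mol and the methoxycarbonyl member's at 17.0 kcal/mol at B3LYP/def2-SVP: the two lie 2.0 kcal/mol apart, and the methoxycarbonyl member has the lower barrier.

At B3LYP-D3(BJ)/def2-SVP one finds a barrier of 8.2 kcal/mol for the acetyl member and of 6.3 kcal/mol for the methoxycarbonyl member: the two lie 1.9 kcal/mol apart, and the methoxycarbonyl member has the lower barrier.

From B3LYP/def2-SVP to B3LYP-D3(BJ)/def2-SVP the acetyl member's barrier moves by -10.8 kcal/mol and the methoxycarbonyl member's by -10.7 kcal/mol; taken as the methoxycarbonyl member's barrier less the acetyl member's, the gap is -2.0 kcal/mol at B3LYP/def2-SVP and -1.9 kcal/mol at B3LYP-D3(BJ)/def2-SVP, a move of 0.1 kcal/mol.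

With 133 pairs of 124 reactions of this class counted, by size, the median move is 10.1 kcal/mol for a barrier and 0.5 kcal/mol for a gap, and eight gaps of ten move by 0.9 kcal/mol or less; taken over the 68 pairs whose gap is called at B3LYP/def2-SVP: the same order at B3LYP-D3(BJ)/def2-SVP in 58, the other order in none, too close to call in 10; this pair is among those counted.

For a further pair of this class, carry the gap over from B3LYP/def2-SVP to B3LYP-D3(BJ)/def2-SVP unchanged and allow 0.9 kcal/mol, which covers eight cases of ten; a single barrier is another matter: its median move, 10.1 kcal/mol, is at least twice the gap's, 0.5 kcal/mol; these numbers are on the change of level alone, not on how true either level is.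

The gap of this pair moves by 0.1 kcal/mol, which lies within the 0.9 kcal/mol that covers eight cases of ten; and the order stands: the lower barrier is the methoxycarbonyl member's at B3LYP/def2-SVP and at B3LYP-D3(BJ)/def2-SVP.

How often such an estimate holds was counted on some computed cases of the class; for further cases it may hold less often.

Each member's transition state is the endo one; the exo paths are not compared here.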